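Study notes, beginning with what sits at the reacting atoms in `[CH2:1]=[S+:8][O-:9].FC(F)(F)c1ccc([C:3]#[CH:5])cc1>>FC(F)(F)c1ccc([C:3]2=[CH:5][O:9][S:8][CH2:1]2)cc1`. The step drawn here, read from left to right, is a 1,3-dipolar cycloaddition of a sulfine (a thiocarbonyl oxide) to an alkyne. The left side has two molecules. The sulfine `[CH2:1]=[S+:8][O-:9]` is a chain of three heavy atoms: C1 is its methylene end and carries two hydrogens, S8 stands in the middle with a formal positive charge, and O9 is the other end with a formal negative charge. The alkyne `[CH:5]#[C:3]c1ccc(C(F)(F)F)cc1` is terminal: C5 carries the hydrogen, and C3 carries a benzene ring with the trifluoromethyl group in the para position. The right side has one molecule, `FC(F)(F)c1ccc([C:3]2=[CH:5][O:9][S:8][CH2:1]2)cc1`, with a five-membered ring of C1, C3, C5, O9 and S8. Every atom of the two molecules on the left is in it, and nothing leaves as a second product. It is drawn with no formal charge on S8 or O9. Two bonds form: C1-C3 and O9-C5. There are two possible pairings of the chain's ends with the alkyne's carbons, and the one drawn puts the methylene end on the carbon with the aryl ring and the oxygen on the carbon with the hydrogen. No bond breaks outright as drawn. C1-S8 drops to a single bond. C3-C5 drops to a double bond. For both reaction energies the reactant side's energy is taken off the product side's: a difference between the separate, relaxed molecules of the two sides; geometries, harmonic frequencies and energies are all computed at B3LYP-D3(BJ)/def2-SVP in the gas phase; the class is one in which two molecules become one; 298.15 K, every species an ideal gas at 1 atm. This step's reaction energy is -65.9 kcal/mol in electronic energy and -48.8 kcal/mol in free energy: a correction of +17.1 kcal/mol. The entropy term alone comes to +13.2 kcal/mol: the product is one molecule where two moved and turned freely, and that motion is now vibration; beside the entropy term stands +3.9 kcal/mol of zero-point energy and thermal enthalpy. For the 22,021 computed steps of whatever class in which two molecules become one, the largest with 28 non-hydrogen atoms, the correction has a median of +18.1 kcal/mol, and four in five lie between +16.1 kcal/mol and +19.7 kcal/mol; so a step of no known class is estimated by its electronic reaction energy plus 18.1 kcal/mol, with 2.0 kcal/mol as the margin. The margin is too narrow for some kinds of joining, though, whose correction is only about 15 kcal/mol. Within the class, over 679 counted steps, the correction has its median at +17.8 kcal/mol; +16.3 kcal/mol to +19.2 kcal/mol holds four of five; this step lies inside that range. For a further step of the class: add 17.8 kcal/mol to its electronic reaction energy to obtain the one in free energy; margin 1.5 kcal/mol, as far as that range reaches from the median; both margins are on the correction between the two kinds of energy, neither on the level's own error. On this step the coarser rule gives -47.8 kcal/mol against -48.8 kcal/mol computed: 1.0 kcal/mol apart, inside the coarser rule's margin of 2.0 kcal/mol. The class's rule yields -65.9 kcal/mol plus 17.8 kcal/mol, that is -48.1 kcal/mol, and leaves 0.7 kcal/mol to the computed -48.8 kcal/mol: inside the class's margin of 1.5 kcal/mol; the nearer estimate is the class's. A basis as small as def2-SVP describes oxidised sulfur poorly. With the geometries unchanged, a better level, ωB97M-V/def2-TZVP, gives this step an electronic reaction energy of -51.8 kcal/mol.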